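`[CH:2]#[N+:7][NH-:3].Fc1ccc([C:9]#[CH:5])cc1`

Two bonds have to be made, C2-C5 and N3-C9. No bond of the drawn structures is cut outright. The labelled reaction is `[CH:2]#[N+:7][NH-:3].Fc1ccc([C:9]#[CH:5])cc1>>Fc1ccc(-[c:9]2[nH:3][n:7][cH:2][cH:5]2)cc1`. One partner is the three-atom chain `[CH:2]#[N+:7][NH-:3]`. In it carbon C2 carries one hydrogen and is drawn with a triple bond to N7. N7 bears the formal positive charge, and N3, with its hydrogen, bears the formal negative charge. The other partner is the terminal alkyne `Fc1ccc([C:9]#[CH:5])cc1`. Its C5 carries the alkyne hydrogen, and its C9 is attached to the ring that holds fluorine at the opposite position. C2 and N3 are the two ends of the chain, and C5 and C9 are the two alkyne carbons, so joining end to end closes a ring. The product `Fc1ccc(-[c:9]2[nH:3][n:7][cH:2][cH:5]2)cc1` has a five-membered ring made of C9, N3, N7, C2 and C5. The aryl group stays on C9, next to the nitrogen that keeps its hydrogen. Within the chain the triple bond C2-N7 drops to a double bond as drawn, and the alkyne bond C5-C9 drops to a double bond as drawn. At the saddle point the reacting atoms form a ring of five atoms.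

Four questions are open. Does the ring close in a single passage or through an intermediate? Where on the path does the transition state lie? How long are the two new contacts there? How high is the climb?

On the course of the ring closure, the path runs in one stage. For the bookkeeping of the bonds, bond orders are Wiberg bond orders in the IAO basis and charges are IAO charges. For the energies, what follows is electronic energy at B3LYP-D3(BJ)/def2-SVP in the gas phase wherever nothing else is named, with each barrier counted from the complex of the two partners.

The place to look at now is the top of the path, and there the two contacts between the chain ends and the alkyne carbons. In the calculation, the transition state comes at 19% of the stretch of the path in which the bonds change, and judged by how far the bond changes have come, the transition state is early. Computed along the reaction coordinate, at 19% of the stretch of the path in which the bonds change the electronic energy at B3LYP-D3(BJ)/def2-SVP in the gas phase is 11.7 kcal/mol above the complex of the two partners, with C2-C5 at 2.31 Å (bond order 0.24), N3-C9 at 2.49 Å (0.17).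

The climb itself comes out as a barrier of 11.7 kcal/mol in electronic energy above the complex of the two partners at B3LYP-D3(BJ)/def2-SVP in the gas phase. A single-point refinement on the same geometry yields a barrier of 13.2 kcal/mol in electronic energy above the complex of the two partners at ωB97M-V/def2-TZVP//B3LYP-D3(BJ)/def2-SVP in the gas phase.

How far along does each new contact reach the midpoint of its change? For the carbon-carbon contact, C2-C5 is half changed at 43% of the stretch of the path in which the bonds change. For the nitrogen-carbon contact, N3-C9 is half changed at 57% of that stretch.

What remains to inspect is a point beyond both of these marks. There the lengths of the two ring-closing contacts and the energy relative to the complex are of interest. On the product side of the path, at 74% of the stretch of the path in which the bonds change the electronic energy at B3LYP-D3(BJ)/def2-SVP in the gas phase is 51.7 kcal/mol below the complex of the two partners, with C2-C5 at 1.52 Å (bond order 1.12), N3-C9 at 1.88 Å (0.84).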